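`C[C:9](c1ccccc1)=[N+:3]=[N-:6].N#C[C:8]#[CH:2]`

I read the drawings before anything else. Two diazo compounds meet the same alkyne, `[CH:2]#[C:8]C#N`. In both, the diazo carbon C9 carries a methyl group. Its second group is the one that varies: phenyl in one member, methoxycarbonyl in the other. That group stands directly on C9, an atom that gains a bond. On the alkyne, C8 bears the cyano group and C2 bears a hydrogen. C9-C8 forms. N6-C2 forms. C9-N3 drops to a single bond. C8-C2 is drawn triple in the alkyne and double in the product. The product ring has five atoms: C9, N3, N6, C2 and C8.

Now the expectation from the structures. The forecaster reasoned that the alkyne would be a strongly electron-poor partner. The forecaster reasoned that the barrier would depend on the electron density at C9 and N6. The forecaster thought that the ester group on C9 would drain that density. The forecaster thought that the phenyl ring would raise the donor orbital of the diazo carbon. The forecaster concluded that the phenyl member would have the lower barrier. The forecaster judged the size of the gap as well.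

Barriers are counted from the separated molecules; unless something else is named they are given in electronic energy, in the gas phase, at ωB97M-V/def2-TZVP//B3LYP-D3(BJ)/def2-SVP. As to the direction, the blind forecast that the phenyl member would have the lower barrier holds: the barrier in electronic energy above the separated molecules at ωB97M-V/def2-TZVP//B3LYP-D3(BJ)/def2-SVP in the gas phase for the methoxycarbonyl member, 13.9 kcal/mol, is higher than that for the phenyl member, 8.8 kcal/mol. The blind forecast of 5.0 kcal/mol for the gap by which the phenyl member would lie below the other, both barriers taken in electronic energy above the separated molecules at ωB97M-V/def2-TZVP//B3LYP-D3(BJ)/def2-SVP in the gas phase, came out 0.1 kcal/mol too small, which counts as a hit. Passing from the phenyl member to the methoxycarbonyl member at C9, the barrier in electronic energy above the separated molecules at ωB97M-V/def2-TZVP//B3LYP-D3(BJ)/def2-SVP in the gas phase of the methoxycarbonyl member lies 5.1 kcal/mol above that of the phenyl member.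

Now I look at each transition state. Bond orders are Wiberg bond orders in the IAO basis, at B3LYP-D3(BJ)/def2-SVP. I ask about C9-C8, the bond at the changed carbon. Then I ask about N6-C2, the bond at the other end of the diazo unit. How far has each come in the two members? The two members are about the same in the mean share of their change in bond order that the two forming bonds have made, the share of its change in bond order that C9-C8 has made, the share of its change in bond order that N6-C2 has made and the synchronicity, all at the transition state. For the ester-bearing member I can say one thing bond by bond: N6-C2 and C9-C8 are about equally far along at the transition state of the methoxycarbonyl member. And where do these saddle points stand on the path? The transition state is early in both members.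

Where does the step end? Both members close the five-membered ring, and the reaction energy in electronic energy between the separate, relaxed molecules of the two sides at ωB97M-V/def2-TZVP//B3LYP-D3(BJ)/def2-SVP in the gas phase for the methoxycarbonyl member, -49.3 kcal/mol, is higher than that for the phenyl member, -55.4 kcal/mol.

One check remains: the barriers at the level that built the geometries. The barrier in electronic energy above the separated molecules at B3LYP-D3(BJ)/def2-SVP in the gas phase for the phenyl member, 5.8 kcal/mol, is lower than that for the methoxycarbonyl member, 10.4 kcal/mol.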